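`CCC(=O)[C:1]1=[CH:9][CH:7]=[CH:2][CH2:10][S:4](=O)(=O)[CH2:5]1`

At the reactant end of the path there is one molecule, a seven-membered ring with a single sulfur atom in it. S4 carries two oxygens and has the methylene carbons C10 and C5 as its ring neighbours. From C5 the ring runs on to C1, which bears the propanoyl group, then to C9, C7 and C2, and closes back through C10 to S4. The ring holds two double bonds, C1-C9 and C7-C2, joined by the single bond C9-C7, so double, single, double runs from C1 to C2.

Here is the step as drawn: `CCC(=O)[C:1]1=[CH:9][CH:7]=[CH:2][CH2:10][S:4](=O)(=O)[CH2:5]1>>CCC(=O)[C:1](/[CH:9]=[CH:7]\[CH:2]=[CH2:10])=[CH2:5].O=[S:4]=O`.

As drawn, from left to right, this step is a cheletropic loss of sulfur dioxide from a 2,7-dihydrothiepine 1,1-dioxide to a hexa-1,3,5-triene whose middle double bond is cis along the chain.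

Reading the two sides against each other, C10-S4 and C5-S4 both break, and S4 leaves the ring with its two oxygens as sulfur dioxide. The carbon chain that remains is open, running from C5 through C1, C9, C7 and C2 to C10. The propanoyl group stays on C1 as drawn. Along the chain the double bonds change places. C10-C2 rises to a double bond. C7-C9 rises to a double bond. C1-C5 rises to a double bond. C2-C7 drops to a single bond. C9-C1 drops to a single bond. C5 and C10 are the two methylene ends of the open chain. What the drawing leaves open is the energy of all this.

On the energies, what follows is electronic energy at B3LYP-D3(BJ)/def2-SVP in the gas phase wherever nothing else is named, with each barrier counted from the minimum at the reactant end of the path. On the bonds, by bond order is meant the Wiberg bond order in the IAO basis.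

Look at S4 and its two carbon neighbours, C10 and C5. 26% into the stretch of the path in which the bonds change, the electronic energy at B3LYP-D3(BJ)/def2-SVP in the gas phase stands at 14.5 kcal/mol above the minimum at the reactant end of the path; C10-S4 is 2.27 Å long (bond order 0.44), C5-S4 is 1.96 Å long (0.63).

Where does the transition state lie? The transition state lies at 51% of the stretch of the path in which the bonds change.

What does it take to reach that saddle point? The calculation gives a 20.5 kcal/mol barrier in electronic energy above the minimum at the reactant end of the path at B3LYP-D3(BJ)/def2-SVP in the gas phase. Beside it stands a 37.1 kcal/mol barrier in electronic energy above the minimum at the reactant end of the path at ωB97M-V/def2-TZVP//B3LYP-D3(BJ)/def2-SVP in the gas phase.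

How far have the two breaking bonds come at that point? The two breaking bonds have made 66% of their change in bond order at the transition state, on average: by that measure (under 40% early, over 60% late) it is late; where it lies on the way, in per cent of the stretch, is another measure. The path has a single stage.

Back at S4, the atoms to watch are still C10 and C5. 75% into the stretch of the path in which the bonds change, the electronic energy at B3LYP-D3(BJ)/def2-SVP in the gas phase stands at 17.9 kcal/mol above the minimum at the reactant end of the path; C10-S4 is 2.77 Å long (bond order 0.07), C5-S4 is 2.53 Å long (0.15).

The point at 75% of that stretch is not the path's end: its energy stands 3.6 kcal/mol above the minimum at the product end of the path. The step as a whole carries a reaction energy of 14.3 kcal/mol in electronic energy between the minima at the two ends of the path at B3LYP-D3(BJ)/def2-SVP in the gas phase. With the geometries unchanged, a better level, ωB97M-V/def2-TZVP, gives this step a reaction energy of +23.2 kcal/mol.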